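You ask: how high is the barrier in this step? Before any energy, look at the drawing with me.

`CCCCCCOc1ccc2c(c1)CC[C@H](CN(C)C)[C:2]2=[O:1].[FeH2:6]<-1<-2(<-[P:3](C)(C)CC[NH:8]2CC[P:5]1(C)C)<-[C-]#[O+]>>CCCCCCOc1ccc2c(c1)CC[C@H](CN(C)C)[C@@H:2]2[O-:1].[FeH+:6]<-1<-2(<-[C-]#[O+])<-[P:3](CC[NH:8]1CC[P:5]2(C)C)(C)C`

As drawn, the step is a hydride transfer from iron to a carbonyl carbon, which gives an ion pair. Take the organic partner first: C2 is the ketone carbon, double-bonded to O1, and it sits in a ring fused to a benzene ring. That benzene ring carries a hexyloxy chain, and the ring carbon beside C2 carries a dimethylaminomethyl group. Behind both geometries and energies stands the neural network potential OrbMol v2. Now turn to the metal. In the starting complex Fe6 carries carbon monoxide and an amine pincer with two dimethylphosphino arms. Beside those groups, H6a and H6b both sit on Fe6 as hydrides, and ethylene bridges join N8 to P3 and to P5. N8 carries H8, a hydrogen on a secondary amine. As drawn, C2-H6a forms while Fe6-H6a breaks. In the final form C2 holds O1, the former H6a and its ring neighbours, O1 carries a negative charge, and Fe6 carries a positive one.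

The drawing leaves some questions open. Do the partners stand apart before the step? What does O1 meet once C2 has taken H6a? Does H6a part from Fe6 entirely after the step? Let us walk through the points in order.

The two molecules lie together as one complex at the start. Bond lengths at the start and the end are left out, as too few were checked.

Go next to the saddle point, and begin with the hydrogen in motion. C2-H6a is 1.61 Å in the transition structure, and Fe6-H6a is 1.63 Å in the transition structure. Now take the ketone oxygen and the amine hydrogen. O1-C2 is 1.26 Å in the transition structure. At the saddle point O1···H8 comes to 1.81 Å, and N8-H8 is 1.03 Å at the saddle point. Around the iron, the frame reads like this. At the saddle point Fe6-N8 comes to 2.07 Å, and Fe6-P3 is 2.18 Å at the transition state. Fe6-P5 stands at 2.20 Å at the saddle, and at the transition state Fe6-H6b is 1.55 Å.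

After the step, the open questions get their answers. The step ends at an ion pair, in which O1 is held by H8 on N8. Though it is not drawn, at the end H6a is still held by Fe6 as well.

Now back to your question. OrbMol v2 was fitted to ωB97M-V/def2-TZVPD; a small network taught at this level on like steps corrected the electronic energies. All three points were computed with paired spins, as a singlet. The electronic energies hold no zero-point energy, while a hydrogen moves in this step. Gas-phase electronic energy is meant, counted from the starting form. The answer you came for is a barrier that comes to 8.8 kcal/mol. The start is one located arrangement of the partners, in one conformer, which need not be the lowest. Counted from the start, the final form is 4.9 kcal/mol higher.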